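Take a look at what sits on the reacting atoms in `N#CC[N:7]=[N+:5]=[N-:2].C[C:3](C)=[CH2:1]>>C[C:3]1(C)[N:2]=[N:5][N:7](CC#N)[CH2:1]1`. On the left stands an azide, `N#CC[N:7]=[N+:5]=[N-:2]`, a chain of three nitrogens. N7 carries a methylene group, and that methylene carries a cyano group, so the cyano carbon stands two bonds from N7. N5, in the middle of the chain, bears the formal plus charge. N2, at the open end, bears the formal minus charge and carries no substituent. The other molecule, `[CH2:1]=[C:3](C)C`, is an alkene with two different ends. C1 is a methylene end with two hydrogens, and C3 carries two methyl groups and no hydrogen.

Which end of the alkene goes to which nitrogen? You can read that off the product, `C[C:3]1(C)[CH2:1][N:7](CC#N)[N:5]=[N:2]1`. It holds a ring of five atoms, and going round it you meet C3, N2, N5, N7 and C1. So the nitrogen with the cyanomethyl group is bonded to the methylene end, and the unsubstituted nitrogen is bonded to the carbon with the two methyl groups. N7-C1 forms and N2-C3 forms. What becomes of the old bonds? C1-C3 is a double bond in the alkene and drops to a single bond in the ring. N7-N5 drops to a single bond as well. N5-N2 is drawn double on both sides, and the formal charges on N5 and N2 are gone in the product. Does anything leave? Count the atoms and you find every atom of both molecules in the ring compound. The cyano group stands on its methylene in the azide and in the product alike. At the transition state the reacting atoms form a ring of five atoms. How high does that saddle point stand above the two partners?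

Each number in a solvent rests on single points at the gas-phase geometries, in electronic energy at B3LYP-D3(BJ)/def2-SVP, and is set against the gas phase; the barrier is counted from the complex of the two partners; up to 0.5 kcal/mol counts as about the same. The calculation gives a barrier of 18.8 kcal/mol in the gas phase. Acetonitrile raises the barrier by 0.7 kcal/mol in the conductor-like model and raises it by 0.2 kcal/mol in SMD: the second counts as about the same as in the gas phase. Toluene raises the barrier by 0.4 kcal/mol in the conductor-like model and lowers it by 0.3 kcal/mol in SMD: both count as about the same as in the gas phase. Between the two solvents in the conductor-like model the barrier differs by 0.3 kcal/mol, which counts as about the same. Charges are IAO charges. The labelled atoms are the three azide nitrogens N7, N5 and N2 and the two alkene carbons C1 and C3: at them N7-C1 and N2-C3 form, N7-N5 and C1-C3 drop to single bonds, and N5-N2 is drawn double on both sides. At the transition state the labelled atoms bear 0.29 e less charge, signs aside, than at the reactant end of the path. Take 100 steps computed alike whose labelled atoms bear over 0.10 e less charge, signs aside, at the transition state: acetonitrile in the conductor-like model lowers the barrier in 31 of them, leaves it about the same in 36 and raises it in 33; this step is among the 33 with the higher barrier; in SMD acetonitrile leaves this step's barrier about the same.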